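Notes on one saddle point and the several numbers that all get called its barrier. The step: `CCC/[C:7]([CH:6]=[CH2:5])=[CH:3]/[C:4](C)=[C:1]=O>>CCC[C:7]1=[CH:6][CH2:5][C:1](=O)[C:4](C)=[CH:3]1`.

One bond has to be made, C1-C5, joining the ketene carbon to the methylene end of the vinyl group, and nothing is drawn as breaking. The remaining changes are a reshuffling of the double bonds: C1-C4 drops to a single bond, C3-C7 drops to a single bond, and C6-C5 drops to a single bond; C4-C3 rises to a double bond, and C7-C6 rises to a double bond. The propyl chain stays on C7 and the methyl group stays on C4. The product `CCCC1=CCC(=O)C(C)=C1` carries a six-membered ring.

As drawn, from left to right, this step is a six-electron ring closure of a dienylketene to a cyclohexa-2,4-dienone.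

How high is the saddle point above the open-chain reactant? How far does that figure move with the kind of energy, with the method, and with the surrounding medium?

What follows is electronic energy at ωB97M-V/def2-TZVP on geometries from B3LYP-D3(BJ)/def2-SVP in the gas phase wherever nothing else is named, with each barrier counted from the reactant at its lowest located minimum. Start from bare electronic energy, where the closure has a barrier of 12.9 kcal/mol at ωB97M-V/def2-TZVP//B3LYP-D3(BJ)/def2-SVP in the gas phase, in electronic energy, above the reactant at its lowest located minimum.

What happens once zero-point energy comes in? The step then shows a barrier of 12.4 kcal/mol at ωB97M-V/def2-TZVP//B3LYP-D3(BJ)/def2-SVP in the gas phase, in electronic energy with zero-point energy, above the reactant at its lowest located minimum.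

Enthalpy is the next kind on the ladder, and here the closure has a barrier of 11.8 kcal/mol at ωB97M-V/def2-TZVP//B3LYP-D3(BJ)/def2-SVP in the gas phase, in enthalpy, above the reactant at its lowest located minimum.

The free energy of activation is the difference in free energy between the saddle point and the reactant, the quantity that enters a rate expression. With the harmonic treatment the step has a barrier of 13.3 kcal/mol at ωB97M-V/def2-TZVP//B3LYP-D3(BJ)/def2-SVP in the gas phase, in free energy (harmonic, 1 atm), above the reactant at its lowest located minimum.

What about the treatment of the low modes? Swapping it in brings a barrier of 13.1 kcal/mol at ωB97M-V/def2-TZVP//B3LYP-D3(BJ)/def2-SVP in the gas phase, in free energy (low modes after Grimme, 1 atm), above the reactant at its lowest located minimum.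

Then the standard state. Changing it gives a barrier of 13.3 kcal/mol at ωB97M-V/def2-TZVP//B3LYP-D3(BJ)/def2-SVP in the gas phase, in free energy (harmonic, 1 M), above the reactant at its lowest located minimum, and the low-mode variant has a barrier of 13.1 kcal/mol at ωB97M-V/def2-TZVP//B3LYP-D3(BJ)/def2-SVP in the gas phase, in free energy (low modes after Grimme, 1 M), above the reactant at its lowest located minimum.

Now keep the structures and swap the method. What does each one give?

On the geometries optimised at B3LYP-D3(BJ)/def2-SVP, the saddle point's and those of the minima on both sides, the barrier in electronic energy above the reactant at its lowest located minimum in the gas phase comes to 9.9 kcal/mol at B3LYP-D3(BJ)/def2-SVP, 9.5 kcal/mol at B3LYP-D3(BJ)/6-31G(d), 13.1 kcal/mol at M06-2X/6-311+G(d,p), 9.0 kcal/mol at PBE0-D3(BJ)/def2-SVP and 12.9 kcal/mol at ωB97M-V/def2-TZVP. Written as a shift for one of them, set against B3LYP-D3(BJ)/def2-SVP, M06-2X/6-311+G(d,p)//B3LYP-D3(BJ)/def2-SVP raises the barrier, counted from the reactant at its lowest located minimum, by 3.2 kcal/mol, both in electronic energy in the gas phase.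

Last come the continuum media. How far does surrounding the molecule with a continuum move the saddle point? For the first medium, going from the gas phase to the SMD (solvation model based on density) continuum model of toluene at B3LYP-D3(BJ)/def2-SVP, in electronic energy, moves the barrier, counted from the reactant at its lowest located minimum, by 0.7 kcal/mol, which counts as about the same. Turning to the other medium, going from the gas phase to the SMD (solvation model based on density) continuum model of acetonitrile at B3LYP-D3(BJ)/def2-SVP, in electronic energy, moves the barrier, counted from the reactant at its lowest located minimum, by 0.8 kcal/mol, which counts as about the same.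

And where does the step lead?

The closure has a -34.5 kcal/mol reaction energy at ωB97M-V/def2-TZVP//B3LYP-D3(BJ)/def2-SVP in the gas phase, in electronic energy, between the minima at the two ends of the path.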